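What do we mean by the barrier of this step, when one saddle point can carry several numbers?

Let us go slowly, starting from the drawing: `O=c1o[cH:7][c:9](-c2ccccc2)[cH:6][cH:3]1.FC(F)(F)[C:8]#[CH:5]>>O=C1O[C@@H:7]2[C:9](c3ccccc3)=[CH:6][C@H:3]1[CH:5]=[C:8]2C(F)(F)F`. In the six-membered ring of the first molecule, C7 carries the ring oxygen and C3 stands next to the carbonyl carbon. The phenyl group sits on C9, beside C7. On the alkyne, the trifluoromethyl group sits on C8, and C5 bears a hydrogen. Two bonds form, C3-C5 and C7-C8. In the product, C6-C9 rises to a double bond, C3-C6 and C7-C9 drop to single bonds, and C5-C8 drops from a triple to a double bond.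

The step drawn here, read from left to right, is a Diels-Alder reaction of a 2-pyrone with an alkyne.

The forecaster reasoned that disrupting the delocalized ring should raise the barrier. It thought the trifluoromethyl group should make the alkyne a good acceptor. The forecaster expected the bending of the alkyne to add to the barrier. The forecaster reasoned that two new single bonds in exchange for two pi bonds should release much energy. It expected the lost delocalization and the bridged lactone to take back part of that.

To put figures on all this, one convention comes first: unless something else is named, an energy here is an electronic energy at ωB97M-V/def2-TZVP on geometries from B3LYP-D3(BJ)/def2-SVP in the gas phase, and a barrier is counted from the separated molecules. The saddle point then stands at a barrier in electronic energy above the separated molecules at ωB97M-V/def2-TZVP//B3LYP-D3(BJ)/def2-SVP in the gas phase that comes to 17.2 kcal/mol. For the height of this saddle point, the blind forecast of 24.0 kcal/mol for the barrier in electronic energy above the separated molecules at ωB97M-V/def2-TZVP//B3LYP-D3(BJ)/def2-SVP in the gas phase lies 6.8 kcal/mol over the calculated value.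

Now go from one kind of energy to the next. Adding zero-point energy gives a barrier in electronic energy with zero-point energy above the separated molecules at ωB97M-V/def2-TZVP//B3LYP-D3(BJ)/def2-SVP in the gas phase that comes to 17.9 kcal/mol. Enthalpy brings a barrier in enthalpy above the separated molecules at ωB97M-V/def2-TZVP//B3LYP-D3(BJ)/def2-SVP in the gas phase that comes to 17.5 kcal/mol. Free energy brings a barrier in free energy (harmonic, 1 atm) above the separated molecules at ωB97M-V/def2-TZVP//B3LYP-D3(BJ)/def2-SVP in the gas phase that comes to 30.2 kcal/mol. A separate treatment of the low modes gives a barrier in free energy (low modes after Grimme, 1 atm) above the separated molecules at ωB97M-V/def2-TZVP//B3LYP-D3(BJ)/def2-SVP in the gas phase that comes to 31.4 kcal/mol.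

The standard state of a free energy for dissolved molecules is a fixed molar concentration in place of a fixed pressure. On that footing, the harmonic treatment gives a barrier in free energy (harmonic, 1 M) above the separated molecules at ωB97M-V/def2-TZVP//B3LYP-D3(BJ)/def2-SVP in the gas phase that comes to 28.3 kcal/mol. The low-mode treatment on the same footing gives a barrier in free energy (low modes after Grimme, 1 M) above the separated molecules at ωB97M-V/def2-TZVP//B3LYP-D3(BJ)/def2-SVP in the gas phase that comes to 29.5 kcal/mol.

The level of theory is the other thing to vary. Keeping the structures of the saddle point and of the minima on both sides as B3LYP-D3(BJ)/def2-SVP gave them, the barrier in electronic energy above the separated molecules in the gas phase is 12.8 kcal/mol at B3LYP-D3(BJ)/def2-SVP, 21.7 kcal/mol at B3LYP/6-31G(d), 16.8 kcal/mol at B3LYP-D3(BJ)/def2-TZVP, 20.2 kcal/mol at ωB97X-D/def2-TZVP and 17.2 kcal/mol at ωB97M-V/def2-TZVP. Measured from the level that produced the geometries, in electronic energy in the gas phase, the change from B3LYP-D3(BJ)/def2-SVP to B3LYP-D3(BJ)/def2-TZVP//B3LYP-D3(BJ)/def2-SVP raises the barrier, counted from the separated molecules, by 4.0 kcal/mol. Next, in electronic energy in the gas phase, the change from B3LYP-D3(BJ)/def2-SVP to ωB97X-D/def2-TZVP//B3LYP-D3(BJ)/def2-SVP raises the barrier, counted from the separated molecules, by 7.4 kcal/mol. Finally, in electronic energy in the gas phase, the change from B3LYP-D3(BJ)/def2-SVP to B3LYP/6-31G(d)//B3LYP-D3(BJ)/def2-SVP raises the barrier, counted from the separated molecules, by 8.9 kcal/mol.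

Now to where the step leads. The path ends with a reaction energy in electronic energy between the minima at the two ends of the path at ωB97M-V/def2-TZVP//B3LYP-D3(BJ)/def2-SVP in the gas phase that comes to -41.7 kcal/mol. The calculation also has a reaction energy in electronic energy between the separate, relaxed molecules of the two sides at ωB97M-V/def2-TZVP//B3LYP-D3(BJ)/def2-SVP in the gas phase that comes to -48.2 kcal/mol. The blind forecast of -30.0 kcal/mol for the reaction energy in electronic energy between the separate, relaxed molecules of the two sides at ωB97M-V/def2-TZVP//B3LYP-D3(BJ)/def2-SVP in the gas phase lies 18.2 kcal/mol over the calculated value.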